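How high is the barrier in this step? We put it on the board: `o1c(nc(c1C)CCOc1ccc(cn1)C[C:2]1COCC1)-c1ccccc1.[CH2:8]=[CH:6]C#N>>C(c1ccc(OCCc2nc(-c3ccccc3)oc2C)nc1)[C@@:2]1([CH2:8][CH:6]C#N)CCOC1`. The change drawn is an addition of a carbon radical to an alkene that carries an acceptor group.

Let us read the drawing slowly. The substrate holds a five-membered ring with one oxygen in it. C2 belongs to that ring. Its three neighbours are all carbons, two in the ring and one a methylene group that links it to a pyridine ring, and it bears no hydrogen. In the acrylonitrile, C8 is the terminal methylene carbon, and C6 bears the cyano group and one hydrogen. Between the two sides, one new bond appears: C2-C8 forms, and C8-C6 becomes a single bond. In the product, C2 has four carbon neighbours, and C6 carries the cyano group, one hydrogen and the unpaired electron.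

Two questions about geometry come up on the board. How far apart are C2 and C8 at the saddle point, and how much has C8-C6 stretched there? We begin with the alkene, which has C8-C6 measuring 1.33 Å at the reactant end. The transition state shows a C2-C8 separation of 2.31 Å in the transition structure and a C8-C6 distance of 1.35 Å at the saddle point. Beside these we place a C2-C8 distance of 1.55 Å at the path's end and a C8-C6 distance of 1.49 Å at the product end of the path.

Now we come to the height we asked about. One note on the energies: counting starts at the complex of both partners, with gas-phase electronic energy. The source of geometries and energies is OrbMol v2, a neural network potential. The computation finds a 5.9 kcal/mol barrier for this step. And where does the step finish? On the board we write a reaction energy that comes to -26.5 kcal/mol from start to end of the path. The barrier is counted from a single conformer and arrangement of the partners, and a lower one is not ruled out. The potential mimics ωB97M-V/def2-TZVPD.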